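`CC(C)(c1cc(F)cc(F)c1)[C:4]#[CH:3].C[B:1](Cl)[Cl:7]`

Start at the alkyne. C3 is the terminal carbon of the triple bond and carries one hydrogen. C4, its neighbour, carries a quaternary carbon, which holds two methyl groups and a phenyl ring with two fluorine atoms, each meta to the point of attachment. The partner is a boron compound: B1 bears one methyl group and two chlorine atoms, and Cl7 is one of those two.

Written out with its labels, the step is `CC(C)(c1cc(F)cc(F)c1)[C:4]#[CH:3].C[B:1](Cl)[Cl:7]>>CC(C)(c1cc(F)cc(F)c1)/[C:4](=[CH:3]/[B:1](C)Cl)[Cl:7]`.

The step drawn here, read from left to right, is a haloboration of an alkyne, boron and the halogen adding to one side over four centres.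

Which bonds have to change? Comparing the two sides of the drawing, C3-B1 forms, C4-Cl7 forms and B1-Cl7 breaks. C3-C4 is drawn as a triple bond on the left and as a double bond on the right. So boron ends up on the terminal carbon and Cl7 on the carbon next to the quaternary centre, while the methyl group and the other chlorine stay on B1. In the product as drawn, B1 and Cl7 stand on the same side of the double bond.

How high is the saddle point between these two sides? A number for that needs a convention. The level is ωB97M-V/def2-TZVP//B3LYP-D3(BJ)/def2-SVP in the gas phase, the energies are given in electronic energy and a barrier is counted from the separated molecules, unless something else is named. In the calculation, the step has to pass a barrier that comes to 13.0 kcal/mol in electronic energy above the separated molecules at ωB97M-V/def2-TZVP//B3LYP-D3(BJ)/def2-SVP in the gas phase.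

How does that number read when the energy of the same structures is taken with other methods? Keeping the structures of the saddle point and of the minima on both sides as B3LYP-D3(BJ)/def2-SVP gave them, the barrier in electronic energy above the separated molecules in the gas phase is 8.7 kcal/mol at B3LYP-D3(BJ)/def2-SVP, 14.1 kcal/mol at M06-2X/6-311+G(d,p), 15.9 kcal/mol at M06-2X/def2-TZVP, 13.4 kcal/mol at ωB97X-D/6-311+G(d,p) and 13.0 kcal/mol at ωB97M-V/def2-TZVP.

What separates the level that supplied the structures from each of the others? With B3LYP-D3(BJ)/def2-SVP as the reference, M06-2X/6-311+G(d,p)//B3LYP-D3(BJ)/def2-SVP gives a barrier, counted from the separated molecules, that is 5.4 kcal/mol higher, in electronic energy in the gas phase. Next in line, with B3LYP-D3(BJ)/def2-SVP as the reference, M06-2X/def2-TZVP//B3LYP-D3(BJ)/def2-SVP gives a barrier, counted from the separated molecules, that is 7.2 kcal/mol higher, in electronic energy in the gas phase. Finally, with B3LYP-D3(BJ)/def2-SVP as the reference, ωB97X-D/6-311+G(d,p)//B3LYP-D3(BJ)/def2-SVP gives a barrier, counted from the separated molecules, that is 4.7 kcal/mol higher, in electronic energy in the gas phase.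

Where does the step lead? On the right of the drawing stands `C[B:1](Cl)/[CH:3]=[C:4](\[Cl:7])C(C)(C)c1cc(F)cc(F)c1`, a single molecule that holds both boron and Cl7 on the former alkyne carbons.

The computed path has a reaction energy of -11.8 kcal/mol in electronic energy between the minima at the two ends of the path at B3LYP-D3(BJ)/def2-SVP in the gas phase.

The calculation gives a reaction energy of -10.7 kcal/mol in electronic energy between the minima at the two ends of the path at ωB97M-V/def2-TZVP//B3LYP-D3(BJ)/def2-SVP in the gas phase.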